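Two bonds have to be made in `COC[N:1]=[N+:2]=[N-:3].CC(=O)[C:9](C)=[CH2:8]>>COC[N:1]1[N:2]=[N:3][C@:9](C)(C(C)=O)[CH2:8]1`: N1-C8 and N3-C9. C8-C9 drops to a single bond, and N1-N2 drops to a single bond. N1 bears the methoxymethyl group, C9 bears a methyl group and the acetyl group, and C8 is the methylene end of the alkene. The product ring, as drawn, holds five atoms: N1, N2, N3, C9 and C8. As drawn, from left to right, this step is a 1,3-dipolar cycloaddition of an azide to an alkene.

What shape does the path pass through? At the saddle point the reacting atoms form a ring of five atoms, and the arrangement is s-cis: the oxygen of the carbonyl group on C9 stands on the same side of its bond to C9 as the double bond C8-C9. This saddle point and the minima on both sides were optimised at B3LYP-D3(BJ)/def2-SVP. The levels PBE0-D3(BJ)/def2-TZVP, ωB97M-V/def2-TZVP and ωB97X-D/6-311+G(d,p) are single points on those geometries.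

How far does the barrier differ from one level to the next, and how high is it at each? And what becomes of the reaction energy? Unless something else is named, an energy here is an electronic energy at B3LYP-D3(BJ)/def2-SVP in the gas phase and a barrier is counted from the separated molecules.

Start with the shifts, one single point at a time. In the calculation, set against B3LYP-D3(BJ)/def2-SVP, PBE0-D3(BJ)/def2-TZVP//B3LYP-D3(BJ)/def2-SVP raises the barrier, counted from the separated molecules, by 4.7 kcal/mol; both barriers are in electronic energy in the gas phase. For the second single point, set against B3LYP-D3(BJ)/def2-SVP, ωB97M-V/def2-TZVP//B3LYP-D3(BJ)/def2-SVP raises the barrier, counted from the separated molecules, by 7.3 kcal/mol; both barriers are in electronic energy in the gas phase. For the third, set against B3LYP-D3(BJ)/def2-SVP, ωB97X-D/6-311+G(d,p)//B3LYP-D3(BJ)/def2-SVP raises the barrier, counted from the separated molecules, by 6.1 kcal/mol; both barriers are in electronic energy in the gas phase.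

With the shifts settled, the barriers themselves come next, in the same sequence. The computed starting point is an 8.7 kcal/mol barrier at B3LYP-D3(BJ)/def2-SVP in the gas phase, in electronic energy, above the separated molecules. Next stands a 13.4 kcal/mol barrier at PBE0-D3(BJ)/def2-TZVP//B3LYP-D3(BJ)/def2-SVP in the gas phase, in electronic energy, above the separated molecules. The second single point yields a 16.0 kcal/mol barrier at ωB97M-V/def2-TZVP//B3LYP-D3(BJ)/def2-SVP in the gas phase, in electronic energy, above the separated molecules. The third yields a 14.8 kcal/mol barrier at ωB97X-D/6-311+G(d,p)//B3LYP-D3(BJ)/def2-SVP in the gas phase, in electronic energy, above the separated molecules.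

What remains is the energy of the whole step, from the azide and the alkene to the ring. The calculation starts from a -29.2 kcal/mol reaction energy at B3LYP-D3(BJ)/def2-SVP in the gas phase, in electronic energy, between the separate, relaxed molecules of the two sides. Next stands a -30.5 kcal/mol reaction energy at PBE0-D3(BJ)/def2-TZVP//B3LYP-D3(BJ)/def2-SVP in the gas phase, in electronic energy, between the separate, relaxed molecules of the two sides. The second single point yields a -31.0 kcal/mol reaction energy at ωB97M-V/def2-TZVP//B3LYP-D3(BJ)/def2-SVP in the gas phase, in electronic energy, between the separate, relaxed molecules of the two sides. The third yields a -32.1 kcal/mol reaction energy at ωB97X-D/6-311+G(d,p)//B3LYP-D3(BJ)/def2-SVP in the gas phase, in electronic energy, between the separate, relaxed molecules of the two sides.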